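`CC[N+:6](=[CH2:7])[O-:1].C[C:9]#[C:5]C=O`

Two bonds must be made, C7-C9 and O1-C5, in `CC[N+:6](=[CH2:7])[O-:1].C[C:9]#[C:5]C=O>>CC[N:6]1[CH2:7][C:9](C)=[C:5](C=O)[O:1]1`. As drawn, from left to right, this step is a 1,3-dipolar cycloaddition of a nitrone to an alkyne. A sceptic checks the labels atom by atom and grants the drawing nothing beyond them. On the left, N6 carries the ethyl group and the positive formal charge; it has a double bond to the methylene carbon C7 and a single bond to O1, which carries the negative formal charge. In the alkyne, C9 bears the methyl group and C5 bears the formyl group, and these two carbons share a triple bond. On the right, both formal charges are gone. C7-N6 drops to a single bond. C9-C5 is drawn double there. N6-O1 is drawn single on both sides. The atoms O1, N6, C7, C9 and C5 close a ring of five atoms in the drawn product, with the methyl group still on C9 and the formyl group still on C5. C7 is joined to C9, O1 is joined to C5, and each of these two links is new.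

Numbers come in here only with their terms stated. Read every energy as electronic energy at B3LYP-D3(BJ)/def2-SVP in the gas phase unless the sentence names something else, and every barrier as measured from the complex of the two partners. The bond orders are of Wiberg's kind, in the IAO basis.

How far apart do C7 and C9 stand at the opening of the stretch in which the bonds change, and O1 and C5? In the calculation, the point at 1% of the stretch of the path in which the bonds change has an electronic energy at B3LYP-D3(BJ)/def2-SVP in the gas phase of 4.8 kcal/mol above the complex of the two partners, with 2.57 Å for C7-C9 (bond order 0.08), 2.57 Å for O1-C5 (0.05).

Where does the transition state for C7-C9 and O1-C5 lie? By the calculation, the transition state is reached at 32% of the stretch of the path in which the bonds change. How high is that saddle point? The computed climb comes out as a 12.6 kcal/mol barrier at B3LYP-D3(BJ)/def2-SVP in the gas phase, in electronic energy, above the complex of the two partners. Right beside it stands a 17.8 kcal/mol barrier at ωB97M-V/def2-TZVP//B3LYP-D3(BJ)/def2-SVP in the gas phase, in electronic energy, above the complex of the two partners.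

And how far have the bond changes come at that saddle point? Judged by how far the bond changes have come at the transition state, 31% on average (under 40% early, over 60% late), the transition state is early; the per cent of the stretch says where it lies on the way, which is another measure. Which of the two new bonds has come further there, C7-C9 or O1-C5? At the transition state, O1-C5 is less advanced than C7-C9.

Do C7-C9 and O1-C5 change together, or one after the other? Along the path C7-C9 changes before O1-C5. The path runs in one stage. At which place on the stretch does each of the two stand midway? C7-C9 is half changed at 35% of the stretch of the path in which the bonds change, and O1-C5 is half changed at 67% of that stretch.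

What lengths and orders do C7-C9 and O1-C5 show at the close of the stretch? Along the computed path, the point at 100% of the stretch of the path in which the bonds change has an electronic energy at B3LYP-D3(BJ)/def2-SVP in the gas phase of 23.6 kcal/mol below the complex of the two partners, with 1.53 Å for C7-C9 (bond order 0.97), 1.41 Å for O1-C5 (0.98). The point at 100% of that stretch is not the path's end: its energy stands 16.4 kcal/mol above the minimum at the product end of the path. The calculation gives a -40.0 kcal/mol reaction energy at B3LYP-D3(BJ)/def2-SVP in the gas phase, in electronic energy, between the minima at the two ends of the path.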